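What exactly happens to this molecule in this step, atom by atom?

Start with what stands on the reacting atoms in `Fc1cccc(-c2ccccc2[C:6]2=[CH:9][C:2](=[O:1])[C:10](=[O:8])[O:3]2)c1>>Fc1cccc(-c2ccccc2[C:6]([CH:9]=[C:2]=[O:1])=[O:3])c1.[C-:10]#[O+:8]`. C6 bears a benzene ring, and the ring carbon next to that attachment point carries a second benzene ring, with a fluorine meta to the link between the two rings. C9 bears one hydrogen, C2 carries the carbonyl oxygen O1, and C10 carries the carbonyl oxygen O8.

The step drawn here, read from left to right, is a loss of carbon monoxide from a furan-2,3-dione to an alpha-oxoketene.

The reactant holds a ring of five atoms, closed in the order O3, C6, C9, C2, C10. C9-C6 is drawn as the double bond of that ring, and C2 and C10 are two adjacent carbonyl carbons joined by C10-C2. Two bonds break: O3-C10 and C10-C2. The atoms C10 and O8 leave as `[C-:10]#[O+:8]`, drawn with a triple bond between them, a negative formal charge on C10 and a positive formal charge on O8. In the open-chain product `[O:1]=[C:2]=[CH:9][C:6](=[O:3])c1ccccc1-c1cccc(F)c1`, O3-C6 rises to a double bond, and C6 is then a ketone carbon bonded to C9 and to the benzene ring. C9-C6 drops to a single bond. C2-C9 rises to a double bond. C2 has just two neighbours in this product, C9 and O1, with a double bond to each.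

Nothing was optimised in a solvent model: the gas-phase geometries are kept, and the energy in such a model is computed on them as they are; the level is B3LYP-D3(BJ)/def2-SVP throughout, and the kind of energy is electronic; every barrier is taken from the reactant at its lowest located minimum. The barrier of this step is 31.7 kcal/mol in a conductor-like polarizable continuum model of acetonitrile, 32.7 kcal/mol in the SMD (solvation model based on density) continuum model of acetonitrile, a shift of +1.0 kcal/mol with the change of model. Across the 368 steps counted in this class, the same change of model shifts the barrier by +1.2 kcal/mol in the median, and by +0.9 kcal/mol to +1.5 kcal/mol in eight of ten; this step belongs to those counted and lies within that span. Where a further step of this class comes in, to get the barrier in the SMD model of acetonitrile, add 1.2 kcal/mol to the one in the conductor-like model of acetonitrile; the margin that goes with the estimate is 0.3 kcal/mol, the farthest that the span runs from its median; the margin takes up the spread of the shift: how near a continuum model comes to a real solvent is another matter. This step's barrier by the rule is 31.7 kcal/mol plus 1.2 kcal/mol, which is 32.9 kcal/mol; in the SMD model of acetonitrile the calculation finds 32.7 kcal/mol, so that 0.2 kcal/mol lies between the two, inside the margin; with nothing added the gap would be 1.0 kcal/mol.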